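`C/[C:8](CN)=[CH:1]\[C:5](=O)[CH3:7]`

In step 1 C7-C8 forms and C7-C5 breaks. The reactant is `CC(=O)/C=C(\C)CN`, with labels `C/[C:8](=[CH:1]\[C:5](=O)[CH3:7])[CH2:3]N`. It is a conjugated enone. The carbonyl carbon C5 carries the methyl group C7 and is joined to the alkene carbon C1. The other alkene carbon, C8, carries an unlabelled methyl group and the methylene C3 with its amino group. What the change leaves behind can be read off the product, `CC(C)(C=C=O)CN`, with labels `C[C:8]([CH:1]=[C:5]=O)([CH3:7])[CH2:3]N`. In the product the methyl carbon C7 is one of the four neighbours of C8. C5 has two neighbours, C1 and the oxygen, and is drawn with a double bond to each, which makes it the central carbon of a ketene unit. C8 is a quaternary carbon: it bears two methyl groups, the aminomethyl arm and the ketene carbon C1. Between the two drawings C5-C1 rises to a double bond and C8-C1 drops to a single bond. The reacting atoms are C7, C8, C1 and C5, and at the saddle point they form a ring of four atoms.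

How high does this four-atom arrangement lie above the enone? At B3LYP-D3/TZVP in the gas phase, all energies are electronic energies, without zero-point or thermal corrections; a barrier counts from the molecule before its step, optimised on its own. From the RGD1 data set come the energies, at B3LYP-D3/TZVP; from us the bond orders and charges, at B3LYP-D3(BJ)/def2-SVP on its geometries; the set tied each saddle point to its reaction by a trained classifier and reports no path followed from any of them at a DFT level. The data set lists step 2 in the opposite direction: there the side told here as the reactant is listed as the product, and the barrier told here is counted from the data set's own energies of the saddle point and of that side. The calculation finds a barrier of 84.0 kcal/mol for step 1. The ketene side comes out with a reaction energy of 6.6 kcal/mol for step 1, and the back reaction has a reverse barrier of 77.4 kcal/mol for step 1.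

How far has each of the four bonds changed in the picture at the saddle point? Bond orders are Wiberg bond orders in the IAO basis and charges are IAO charges, at B3LYP-D3(BJ)/def2-SVP on the data set's geometries. The methyl carbon is held at 2.25 Å for C7-C8 and 1.99 Å for C7-C5 at the saddle point of step 1. The bond orders that belong to these two contacts are a C7-C8 bond order of 0.35 and a C7-C5 bond order of 0.48. In the carbon backbone of the ring, the computed values are a C5-C1 bond order of 1.46 and a C8-C1 bond order of 1.20.

Which of several like atoms carries a label into the next step is our convention, no finding; otherwise an atom keeps its label throughout. The point matters for this ketene. The two methyl groups on C8 are alike as drawn, and C7 is one of them.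

In step 2 C3-C5 forms and C3-C8 breaks. Here the group that changes its partner is the aminomethyl carbon C3, where the step before had a methyl group. The product is `CC(C)=CC(=O)CN`, with labels `C[C:8](=[CH:1][C:5](=O)[CH2:3]N)[CH3:7]`. In it C3, with its amino group, is bonded to C5, and C5 is a ketone carbonyl carbon with three neighbours. C8 bears two methyl groups, C7 among them, and is drawn with a double bond to C1. Between these two drawings C5-C1 drops to a single bond and C8-C1 rises to a double bond. The ketene unit is gone, and a conjugated enone is drawn in its place, with the amino group on the carbon next to the carbonyl group. The reacting atoms are C3, C8, C1 and C5, and at the saddle point they too form a ring of four atoms.

For this shift the computed result is a barrier of 73.8 kcal/mol for step 2. Its energy balance is a reaction energy of -8.8 kcal/mol for step 2, and the back reaction has a reverse barrier of 82.6 kcal/mol for step 2. The methylene carbon is found at 2.32 Å for C3-C8 and 2.00 Å for C3-C5 at the saddle point of step 2. Its two contacts carry a C3-C8 bond order of 0.28 and a C3-C5 bond order of 0.47. The backbone shows a C5-C1 bond order of 1.50 and a C8-C1 bond order of 1.18.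

From the first structure to the last, by the labels: C7-C8 and C3-C5 are there at the end and were not at the start; C7-C5 and C3-C8 were there at the start and are not at the end.

Some things remain open, and they are best left as questions. What lies between the three pictures of each step? Does either saddle point in fact join the two sides drawn for it? Are there other roads between these three molecules that the two entries do not hold?

The numbers do not say that a molecule would take this road: the data set holds each step as an entry of its own, and the joining is ours: one entry's product is the next entry's reactant, and its energies in the two entries agree within 0.05 kcal/mol.

One group of numbers places the sides and the saddle points of the chain on a common scale. On that scale one finds the product of step 1 lying 6.6 kcal/mol above the starting molecule. As to the last side, the end of this chain lies 2.2 kcal/mol below the starting molecule. At the top, no point of this chain lies higher than the saddle point of step 1, 84.0 kcal/mol above the starting molecule.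

The other group sets the barrier of a single step beside the height of the side that precedes it. Worked out for the aminomethyl shift, the product of step 1 lies 6.6 kcal/mol above the starting molecule; step 2's barrier is 73.8 kcal/mol; so its saddle point lies 80.4 kcal/mol above the starting molecule. Step 1 has the largest barrier, 84.0 kcal/mol, which is also the largest rise to any later saddle point: judged by electronic energy, it is the slowest step of this chain.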